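`C1c2c([C@H](CC1)[N:5]([N:9]1[CH2:2][CH2:7][N:8]([CH2:1][CH2:3]1)[C:6](=O)[O:4]C(C)(C)C)Cc1ccncn1)nccc2`

Rings first. The core is a piperazine ring, and its N9 holds a hydrazine-type link to N5. From N5 hang the other ring systems: a pyrimidine ring, reached through a methylene arm, and a tetrahydroquinoline, a pyridine ring fused to a saturated carbocycle, attached at its stereocentre on the carbocycle. At the opposite side of the piperazine, N8 carries a carbamate: carbonyl carbon C6, then O4, then a tert-butyl group.

`C1c2c([C@H](CC1)[N:5]([N:9]1[CH2:2][CH2:7][N:8]([CH2:1][CH2:3]1)[C:6](=O)[O:4]C(C)(C)C)Cc1ccncn1)nccc2`

The atoms to watch are C1-C3-N9-C2-C7-N8, with the carbamate and the N5 branch riding along. No bond forms or breaks: this is a piperazine ring passing out of its chair. The chair is the one in which N5 on N9 is equatorial. The source of both energies and geometries is the neural network potential OrbMol v2.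

The forecaster took a cyclohexane-like inversion as the natural reference for this ring and then marked it down. Ring carbon-nitrogen bonds were judged cheaper to eclipse than carbon-carbon bonds, with a lone pair in place of a hydrogen at the ring nitrogens. N8 looked almost planar through conjugation with the carbonyl at C6, and the forecaster read that flattening as a head start on the torsions needed to leave the chair, at little cost to the conjugation. N9 was seen as staying pyramidal, with its hydrazine-type substituent pseudo-equatorial throughout, though the forecaster charged a small penalty for the branches on N5 adjusting against the hydrogens on C2 and C3, partly repaid by side-chain relaxation. Dispersion contacts between the arms and the ring were taken as unchanged, the substituent pointing away from the ring in both forms, and the tert-butyl end was dismissed as a remote spectator. The call was a barrier a little below the carbocycle's, with the twist-boat a shallow minimum above the chair.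

Now the calculation. The ring starts as a chair and finishes as a twist-boat. What does leaving the chair cost? Barriers start from the starting form, as gas-phase electronic energy, except where stated. The answer is a climb of 7.3 kcal/mol in electronic energy to the saddle point. A single initial conformer lies behind the barrier. Time to score the forecast. For the barrier in electronic energy the guess stood at 8.5 kcal/mol, 1.2 kcal/mol too high. Alongside it sits a barrier of 7.6 kcal/mol in free energy at 298 K, Grimme's treatment of low modes.

Next, the end of the step. Counted from the start, the final form is 3.7 kcal/mol higher in electronic energy. The guess for end minus start in electronic energy, 4.6 kcal/mol, lay 0.9 kcal/mol too high. Add to the notes 3.6 kcal/mol in electronic energy for the reverse step. In free energy at 298 K, the end minus the start is 4.4 kcal/mol. The potential mimics ωB97M-V/def2-TZVPD.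

The forecast leaned on the ring as a whole and on N8 and N9, and those readings come next. In the chair the ring's puckering amplitude is 0.57 Å, at the top of the barrier 0.62 Å, in the twist-boat 0.79 Å. At the top of the barrier the total of the bond angles around N9 comes to 335°; it is about 335° in the chair and about 340° in the twist-boat. The twist about C6-N8 (zero when flat) is about 0° at the top of the barrier. The opposite chair lies beyond this step and was not computed.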